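Before any number, what does the drawing settle? The ethyl member runs as `C[C:1]#[N+:2][CH2-:5].CC[CH:3]=[C:7](C)C>>CC[C@H:3]1[CH2:5][N:2]=[C:1](C)[C:7]1(C)C`. Two bonds form, C1-C7 and C5-C3. C7 carries two methyl groups, and C3 carries one hydrogen and the ethyl group. The other member keeps `[CH2-][N+]#CC` and takes `C[C:7](C)=[CH:3]C(F)(F)F` as its partner, with a trifluoromethyl group on C3 in place of the ethyl group. The one change sits directly on C3, an atom that gains a bond.

What should such a change do? The forecaster reasoned that the dipole would donate electrons into the empty orbital of the alkene. It expected the ethyl group to push that orbital up and the trifluoromethyl group to pull it down. It thought the attack of C5 on the substituted carbon would give back part of that advantage. The forecaster concluded that the trifluoromethyl member would have the lower barrier and named a gap.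

Unless something else is named, barriers are counted from the separated molecules and given in electronic energy, in the gas phase, at ωB97M-V/def2-TZVP//B3LYP-D3(BJ)/def2-SVP. The blind forecast that the trifluoromethyl member would have the lower barrier holds: the barrier in electronic energy above the separated molecules at ωB97M-V/def2-TZVP//B3LYP-D3(BJ)/def2-SVP in the gas phase for the ethyl member, 9.9 kcal/mol, is higher than that for the trifluoromethyl member, 4.0 kcal/mol. On the size of the difference, the blind forecast of 2.5 kcal/mol for the gap by which the trifluoromethyl member would lie below the other, both barriers taken in electronic energy above the separated molecules at ωB97M-V/def2-TZVP//B3LYP-D3(BJ)/def2-SVP in the gas phase, came out 3.4 kcal/mol too small. What separates the two members? The barrier in electronic energy above the separated molecules at ωB97M-V/def2-TZVP//B3LYP-D3(BJ)/def2-SVP in the gas phase of the ethyl member lies 5.9 kcal/mol above that of the trifluoromethyl member. Does that difference hang on the energy method? The barrier in electronic energy above the separated molecules at B3LYP-D3(BJ)/def2-SVP in the gas phase for the trifluoromethyl member, 0.4 kcal/mol, is lower than that for the ethyl member, 7.1 kcal/mol.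

Now the transition states. The bond orders are of Wiberg's kind, in the IAO basis and the charges are IAO charges, at B3LYP-D3(BJ)/def2-SVP. The transition state is early in both members. The group stands on C3. The bond to ask about next is C5-C3. How long is it in each member? C5-C3 at the transition state of the ethyl member, 2.53 Å, is shorter than that bond at the transition state of the trifluoromethyl member, 2.61 Å. Does the other new bond differ as well? The ethyl member has C1-C7 at 2.39 Å at the transition state of the ethyl member, and the trifluoromethyl member has C1-C7 at 2.36 Å at the transition state of the trifluoromethyl member.

How do the two bonds stand to each other inside one member? C1-C7 at the transition state of the ethyl member, 2.39 Å, is shorter than C5-C3, 2.53 Å. As for progress, at the transition state of the ethyl member, C5-C3 and C1-C7 are about equally far along. For the other member, C1-C7 at the transition state of the trifluoromethyl member, 2.36 Å, is shorter than C5-C3, 2.61 Å.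

What charge sits on the two alkene carbons? The charge on C3 at the transition state of the ethyl member, -0.18 e, is more positive than that at the transition state of the trifluoromethyl member, -0.28 e, and the charge on C7 at the transition state of the ethyl member, 0.02 e, is more negative than that at the transition state of the trifluoromethyl member, 0.05 e. The remaining reacting atoms need a word too: the two members are about the same in the charge on C1 and the charge on C5, all at the transition state.

Where does the step end once the ring has closed? The reaction energy in electronic energy between the separate, relaxed molecules of the two sides at ωB97M-V/def2-TZVP//B3LYP-D3(BJ)/def2-SVP in the gas phase for the trifluoromethyl member, -78.4 kcal/mol, is lower than that for the ethyl member, -76.9 kcal/mol.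

Does the C5-C3 distance at the transition state go along with the barrier? In this pair the lower barrier in electronic energy above the separated molecules at ωB97M-V/def2-TZVP//B3LYP-D3(BJ)/def2-SVP in the gas phase goes with the longer C5-C3 distance at the transition state.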